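`[Cu:5]<-1([B:3]2OC(C)(C)C(O2)(C)C)(<-[CH2:1]=[CH:4]1c1csc(c1)CN[C@@H]1C[C@H]2C[C@H](C2(C)C)[C@H]1C)<-[P:2](c1ccccc1)(c1ccccc1)c1ccccc1`

On both sides of this step you find the same thiophene ring, the same side chain running from it to a secondary amine, the same bicyclic terpene group at the end of that chain, and the same pinacol ring on boron, a five-membered ring holding B3 between its oxygens. You asked what the copper does to the alkene in all this, and here is the step: `[Cu:5]<-1([B:3]2OC(C)(C)C(O2)(C)C)(<-[CH2:1]=[CH:4]1c1csc(c1)CN[C@@H]1C[C@H]2C[C@H](C2(C)C)[C@H]1C)<-[P:2](c1ccccc1)(c1ccccc1)c1ccccc1>>[Cu:5]([C@H:4](c1csc(c1)CN[C@@H]1C[C@@H]2C(C)([C@@H](C2)[C@H]1C)C)[CH2:1][B:3]1OC(C)(C)C(C)(O1)C)<-[P:2](c1ccccc1)(c1ccccc1)c1ccccc1`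

In kind, the step is an insertion of an alkene into a copper-boron bond that leaves copper on the inner carbon. An arrow in the drawing shows a ligand atom that lends electrons to the metal, and arrows from neighbouring carbons stand together for one side-on hold. Read the left side with that in mind. At the start Cu5 holds triphenylphosphine. Beside the phosphine the metal holds B3 directly, and it holds the alkene side-on through C1 and C4. C1 is the terminal carbon of the alkene, and C4 bears the thiophene ring. On the right side the metal keeps C4 as an alkyl carbon, and the chain between C4 and C1 is saturated. As drawn, C1-B3 forms while Cu5-B3 and Cu5-C1 break. The drawing fixed the direction of addition, the calculation did not choose it, and the direction that puts Cu5 on C1 is not told here. No other reactive group of the molecule was tested.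

The drawing leaves some things open. Does Cu5 still hold B3 in the transition structure? How far has the alkene stretched by then? How tall is the climb, and where does the step finish in energy?

A neural network potential named OrbMol v2 yielded both geometries and energies; OrbMol v2 aims to copy ωB97M-V/def2-TZVPD, and a small network taught at that level on like steps corrected both geometries and energies. The complex was taken as a singlet at all three points.

Follow the metal first. Cu5-C1 is 2.05 Å at the start, 2.07 Å at the saddle point and 2.99 Å at the end. At the start Cu5-C4 is 2.10 Å, at the transition state 2.06 Å, at the end 1.97 Å. Then turn to the carbon pair. At the transition state C4-C1 stands at 1.46 Å; it is 1.38 Å at the start and 1.54 Å at the end. Boron comes next. Cu5-B3 runs from 2.02 Å at the start to 2.04 Å in the transition structure. C1-B3 is 1.56 Å at the end. The saddle-point length of C1-B3 is left out, as the method fixes it less well. The metal has one other partner to check. At the saddle point Cu5-P2 reads 2.18 Å; it is 2.25 Å at the start and 2.22 Å at the end.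

That leaves the energies. Gas-phase electronic energy is meant, measured from the first minimum. The step passes over a 9.7 kcal/mol barrier. The path was traced from one starting conformer. The step ends 21.7 kcal/mol below its start.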